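Question: for the rearrangement of `Brc1ccc([C@H:3]([O:9][CH:6]=[CH2:5])[CH:1]=[CH2:8])cc1` to `Brc1ccc(/[CH:3]=[CH:1]/[CH2:8][CH2:5][CH:6]=[O:9])cc1`, how high is the barrier, what lengths do the two reacting bonds have at the saddle point, and where on the path does that saddle point lie?

The forecaster could see the two drawn structures, the bonds that change, the chair shape of the path and the method. It could see no energy, no distance and no bond order from the calculation.

The structures themselves say the following. O9 links C3 and C6. C3 also carries the bromophenyl ring and the vinyl group C1-C8, while C6 is the inner carbon of the vinyl ether group with C5 at its end. In the product C5-C8 forms and O9-C3 breaks. C6-O9 rises to a double bond, giving the aldehyde, and C3-C1 rises to a double bond next to the aryl ring. C5-C6 drops to a single bond, and C1-C8 drops to a single bond. At the transition state the reacting atoms form a ring of six atoms in a chair shape.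

From this the forecaster reasoned as follows. It thought that the aryl group on C3 would stabilise the character developing on the carbon that gives up its oxygen. The forecaster inferred that this should reduce the cost of stretching O9-C3, and that the barrier should therefore lie somewhat below that of an allyl vinyl ether without substituents. The forecaster also argued that the chair path would avoid eclipsing. For the geometry, it expected the breaking bond to be clearly stretched, and it expected the forming carbon-carbon contact to be still long. The forecaster judged that the step should be strongly exergonic, since the product would gain a carbonyl group and an alkene conjugated with the ring. The forecaster concluded that a step of this kind should have an early transition state.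

Now the calculation, beginning with the geometry. The forming contact comes out of the optimised saddle point as a C5-C8 distance of 2.50 Å at the transition state, against a C5-C8 distance of 1.54 Å at the product end of the path. The blind forecast of 2.30 Å for C5-C8 at the transition state is 0.20 Å shorter than the calculated value. The bond to oxygen starts with an O9-C3 distance of 1.42 Å at the reactant end of the path, and the chair structure has an O9-C3 distance of 1.95 Å at the transition state. For this second distance, the forecast of 1.92 Å for O9-C3 is 0.03 Å shorter than the calculated value and counts as a hit.

How far have the two bonds come in electronic terms? A word on the terms: by bond order is meant the Wiberg bond order in the IAO basis, by charge the IAO charge, at B3LYP-D3(BJ)/def2-SVP. The analysis assigns a bond order of 0.24 for C5-C8 at the transition state and a bond order of 0.40 for O9-C3. Expressed as progress, C5-C8 has covered 24% of the way to its product bond order, and O9-C3 has covered 57% of the way to its product bond order. In the computed structure the two forming and breaking bonds have made 40% of their change in bond order on average. As to the place of the saddle point on the path, the blind forecast that the transition state would be early does not hold: the saddle point is central.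

The energies remain. By convention, energies are given in free energy (harmonic, 1 M) at ωB97M-V/def2-TZVP//B3LYP-D3(BJ)/def2-SVP in the gas phase, unless something else is named, and a barrier is counted from the reactant at its lowest located minimum. Across the whole step the calculation gives a reaction energy of -20.8 kcal/mol in free energy (harmonic, 1 M) between the separate, relaxed molecules of the two sides at ωB97M-V/def2-TZVP//B3LYP-D3(BJ)/def2-SVP in the gas phase. The climb to the chair saddle point amounts to a 29.5 kcal/mol barrier in free energy (harmonic, 1 M) above the reactant at its lowest located minimum at ωB97M-V/def2-TZVP//B3LYP-D3(BJ)/def2-SVP in the gas phase. On that height, the blind forecast of 27.0 kcal/mol for the barrier in free energy (harmonic, 1 M) above the reactant at its lowest located minimum at ωB97M-V/def2-TZVP//B3LYP-D3(BJ)/def2-SVP in the gas phase lies 2.5 kcal/mol under the calculated value.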